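`COC(=O)[N-:1][N+:5](C)=[CH2:9].CN(C)[CH:6]=[CH2:8]`

Nitrogen N1 of `COC(=O)[N-:1][N+:5](C)=[CH2:9]` carries a methoxycarbonyl group and a negative formal charge; its neighbour N5 carries a methyl group and a positive formal charge, and N5 is double-bonded to C9, a methylene end. In `CN(C)[CH:6]=[CH2:8]` the alkene carbon C6 carries a dimethylamino group and one hydrogen, and its partner C8 is a methylene end. The product side holds one molecule, `COC(=O)[N:1]1[N:5](C)[CH2:9][C@H:6](N(C)C)[CH2:8]1`. The step drawn here, read from left to right, is a 1,3-dipolar cycloaddition of an azomethine imine to an alkene.

Reading across, the two molecules become one ring. Two bonds form: C9-C6 joins the dipole's methylene end to the alkene carbon bearing the dimethylamino group, and N1-C8 joins the nitrogen bearing the methoxycarbonyl group to the alkene's methylene end. The double bond C9-N5 drops to a single bond, and the double bond C6-C8 drops to a single bond. The new ring has five atoms: N1, N5, C9, C6 and C8. The formal charges on N1 and N5 are gone in the product. C8 and C9 are now ring methylene groups. C6 now has four different groups on it and is drawn as a single stereoisomer.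

Each reaction energy is taken between the separate, relaxed molecules of the two sides; one set of geometries, optimised at B3LYP-D3(BJ)/def2-SVP, serves both levels; electronic energies in the gas phase are used throughout. This step's reaction energy reads -42.1 kcal/mol at M06-2X/def2-TZVP and -45.3 kcal/mol at ωB97M-V/def2-TZVP: a shift of -3.2 kcal/mol. Among the 238 steps counted for this class, the shift has its median at -2.9 kcal/mol; -3.4 kcal/mol to -2.3 kcal/mol holds eight of ten; this step, one of those counted, lies inside that span. For a further step of this class, the estimate of the reaction energy at ωB97M-V/def2-TZVP is the value at M06-2X/def2-TZVP less 2.9 kcal/mol, allowing 0.6 kcal/mol (how far the span above reaches from its median); such a margin covers the move from one level to the other and says nothing of the error left at the second. Worked on this step, -42.1 kcal/mol less 2.9 kcal/mol makes -45.0 kcal/mol; the calculation at ωB97M-V/def2-TZVP has -45.3 kcal/mol; 0.3 kcal/mol apart, inside the margin.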